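`Fc1ccc([N:4]=[N+:5]=[N-:1])cc1.CO[C:6]#[CH:7]>>CO[c:6]1[n:4](-c2ccc(F)cc2)[n:5][n:1][cH:7]1`

`Fc1ccc([N:4]=[N+:5]=[N-:1])cc1.COC[C:6]#[CH:7]>>COC[c:6]1[n:4](-c2ccc(F)cc2)[n:5][n:1][cH:7]1`

The pair shown is made of two reactions of a single class: from left to right as drawn, a 1,3-dipolar cycloaddition of an azide to an alkyne each time.

A single group separates the two structures: the methoxy member carries a methoxy group where the methoxymethyl member carries a methoxymethyl group. In the methoxy member the oxygen of that group is bonded directly to C6. In the methoxymethyl member a methylene carbon is bonded to C6, and the oxygen stands one atom removed from it.

The left-hand side of each reaction holds two molecules. One is the same azide in both, a chain of N4, N5 and N1 with a fluorophenyl ring on N4, a positive formal charge on N5 and a negative one on N1. The other is a terminal alkyne, with C6 triple-bonded to C7 and a hydrogen on C7.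

The right-hand side of each reaction holds one molecule, with a five-membered ring made up of N4, N5, N1, C7 and C6. This ring has two bonds that the left-hand side lacks: N4-C6 and N1-C7. Gone from the left-hand side are the triple bond C6-C7 and the formal charges on N5 and N1. No pair of atoms bonded on the left-hand side is parted on the right.

The changed group stands on C6 on both sides, and so on an atom whose bonds change. On the left-hand side C6 is an alkyne carbon; on the right-hand side it is a ring carbon bonded to N4 and C7.

The reaction energies compared are electronic ones, for the gas phase; the same structures, those optimised at B3LYP-D3(BJ)/def2-SVP, are used at both levels; lower means further towards the negative; at 1.0 kcal/mol or less apart, two reaction energies are too close to call; for both members the reaction energy is taken between the separate, relaxed molecules of the two sides, right-hand side less left-hand side.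

At M06-2X/def2-TZVP the methoxy member shows a reaction energy of -74.0 kcal/mol, the methoxymethyl member one of -70.3 kcal/mol: a difference of 3.7 kcal/mol, and the methoxy member lies lower.

At ωB97M-V/def2-TZVP, -78.1 kcal/mol is computed as the reaction energy of the methoxy member, -74.1 kcal/mol as that of the methoxymethyl member: the methoxy member is lower in reaction energy by 4.0 kcal/mol.

The difference, the methoxymethyl member's reaction energy less the methoxy member's, is itself a reaction energy: that of a formal exchange, the methoxymethyl member's reaction run forwards and the methoxy member's run backwards.

As the level changes, the methoxy member's reaction energy shifts by -4.1 kcal/mol, the methoxymethyl member's by -3.8 kcal/mol; with its sign, the difference is +3.7 kcal/mol before and +4.0 kcal/mol after the change, 0.3 kcal/mol apart.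

The count for this class covers 420 pairs built from 327 reactions: a reaction energy shifts by 3.4 kcal/mol in the median, a difference by 0.2 kcal/mol (sizes only); eight in ten differences change by 0.4 kcal/mol at most; a lower member can be named at M06-2X/def2-TZVP in 291 pairs: at ωB97M-V/def2-TZVP the same member is lower in 268, the other in none, and the call is too close in 23; that count includes this pair.

Given a further pair from this class, carry the difference at M06-2X/def2-TZVP over unchanged; eight times out of ten the difference at ωB97M-V/def2-TZVP lies within 0.4 kcal/mol of that; in 268 of the 291 ranked pairs the lower member stays the same; the 0.2 kcal/mol of a difference compares with 3.4 kcal/mol for a reaction energy on its own: at least double; the 0.4 kcal/mol reflects how the differences scatter, not how accurate either level is.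

In this pair the difference changes by 0.3 kcal/mol, within the rule's 0.4 kcal/mol; the ranking is the same both times: the methoxy member lies lower at M06-2X/def2-TZVP and at ωB97M-V/def2-TZVP.

How often such an estimate holds was counted on some computed cases of the class; for further cases it may hold less often.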